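In `C[S@@:2](=[O:9])[CH2:8][CH2:7]CC#N>>C[S:2][OH:9].N#CC[CH:7]=[CH2:8]`, H7-O9 forms, H7-C7 breaks and C8-S2 breaks. As drawn, from left to right, this step is a sulfoxide syn elimination.

The reactant, `C[S@@:2](=[O:9])[CH2:8][CH2:7]CC#N`, is one open-chain molecule: a nitrile with a sulfoxide group at the other end of its chain. Sulfur S2 is drawn with a defined configuration and bears three groups: a methyl group, the doubly bonded oxygen O9 and the methylene carbon C8. C8 bears two hydrogens and is joined to C7, a second methylene carbon. C7 also bears two hydrogens, and H7 is one of them. Beyond C7 stands one further methylene carbon, and that carbon carries the cyano group. The cyano group and the methyl group on sulfur have no bond that changes in this step. O9 and H7 are four bonds apart in the reactant, along the path through S2, C8 and C7.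

One bond forms and two bonds break. C8-S2 breaks, so the sulfur part separates from the four-carbon chain. C7-C8 rises to a double bond. The sulfur-oxygen bond is drawn double in the reactant and single in the product that keeps it.

One molecule gives two. In `CSO`, methanesulfenic acid, sulfur now bears the methyl group and the oxygen, and the oxygen bears H7. In `[CH2:8]=[CH:7]CC#N`, the new carbon-carbon double bond stands at the end of the chain, where C7 now bears one hydrogen and C8 bears two.

Counted from the reactant at its lowest located minimum; in this class one molecule passes through the saddle point; all at B3LYP-D3(BJ)/def2-SVP in the gas phase, the geometries and harmonic frequencies too. Zero-point energy is what a molecule's vibrations keep at absolute zero; a barrier takes in its change from starting point to saddle point. 22.6 kcal/mol in electronic energy, 18.7 kcal/mol with zero-point energy: a correction of -3.9 kcal/mol. Over 66 counted reactions of the class: a median of -4.0 kcal/mol, -4.3 kcal/mol to -3.6 kcal/mol for four in five. Among these reactions a correction of -4.0 kcal/mol brought the electronic barrier to the one with zero-point energy, within a margin of 0.4 kcal/mol, in at least four cases in five. What the median correction gives here, 18.6 kcal/mol, misses the computed 18.7 kcal/mol by 0.1 kcal/mol: inside the margin. Oxidised sulfur needs a larger basis than def2-SVP. This step's electronic barrier is better taken from ωB97M-V/def2-TZVP, which on the same geometries gives 35.2 kcal/mol.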